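Which groups sit on the reacting atoms in `C[n:2]1[n:1][c:7](-c2ccc([N+](=O)[O-])cc2)[o:5][c:8]1=O>>C[N-:2][N+:1]#[C:7]c1ccc([N+](=O)[O-])cc1.O=[C:8]=[O:5]`?

The step drawn here, read from left to right, is a loss of carbon dioxide from a 1,3,4-oxadiazol-2(3H)-one to a nitrile imine.

On the left, N2 bears a methyl group, C7 a phenyl ring with a nitro group in the para position, and C8 a carbonyl oxygen outside the ring.

What is the molecule on the left? It is one neutral compound built on a five-membered ring. Inside that ring, N1 stands between N2 and C7, and O5 stands between C7 and C8, with C8 bonded back to N2.

Which bonds are gone on the right? Two bonds break, C7-O5 and N2-C8, and both lie in the ring. Their loss parts the ring into two molecules.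

Which bonds are new? Between atoms that were apart on the left, none forms.

What is the first product? It is the nitrile imine, an open chain of N2, N1 and C7, with the methyl group at one end and the nitrophenyl group at the other. The drawing gives N2 a negative formal charge and N1 a positive formal charge, and it shows C7-N1 as a triple bond.

What is the second product? It is carbon dioxide, with C8 at its centre between O5 and the former carbonyl oxygen. C8-O5 rises to a double bond.

Throughout this class one molecule becomes two; energies, geometries and harmonic frequencies alike come from B3LYP-D3(BJ)/def2-SVP, gas phase; a reaction energy here is the product side's energy less the reactant side's, taken between the separate, relaxed molecules of the two sides; free energies are for ideal gases at 298.15 K, each species at 1 atm. The correction of this step is -16.9 kcal/mol: its reaction energy is 48.8 kcal/mol in electronic energy and 31.9 kcal/mol in free energy. -14.1 kcal/mol is the entropy term by itself: splitting one molecule into two trades vibration for translation and rotation; zero-point energy and thermal enthalpy make up the other -2.8 kcal/mol of the correction. Taking every class together, over 8,144 computed steps in which one molecule becomes two, none larger than 24 non-hydrogen atoms, the corrections have their median at -15.1 kcal/mol; -17.1 kcal/mol to -13.3 kcal/mol holds four in five; a step of an unknown class can go by this: take 15.1 kcal/mol off its electronic reaction energy, give or take 2.0 kcal/mol. The margin is too narrow for some kinds of splitting, though, which take off about 18 kcal/mol. For the 111 steps counted in this class alone the correction has a median of -16.4 kcal/mol and spans -16.9 kcal/mol to -15.7 kcal/mol in four cases of five; the step told here stands at the lower end of that range. With the class known, take 16.4 kcal/mol off a further step's electronic reaction energy to get the one in free energy, with a margin of 0.7 kcal/mol (how far that range reaches from its median); such a margin covers the correction alone and says nothing of how accurate either reaction energy is. Here the rule by the count of molecules yields 33.7 kcal/mol and the calculation 31.9 kcal/mol: a gap of 1.8 kcal/mol, inside that rule's margin of 2.0 kcal/mol. By the class's rule the estimate is 48.8 kcal/mol less 16.4 kcal/mol, or 32.4 kcal/mol: a gap of 0.5 kcal/mol to the computed 31.9 kcal/mol, inside that rule's margin of 0.7 kcal/mol; on this step the class's rule is the closer of the two.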